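The 3-cyanophenyl member: `C[N+:3]([B-:9](F)(F)[CH2:4][C:2](c1cccc(C#N)c1)=[CH2:7])=[CH2:1]>>C[N:3]([B:9](F)F)[CH2:1][CH2:7][C:2](c1cccc(C#N)c1)=[CH2:4]`. The 4-chlorophenyl member: `C[N+:3]([B-:9](F)(F)[CH2:4][C:2](c1ccc(Cl)cc1)=[CH2:7])=[CH2:1]>>C[N:3]([B:9](F)F)[CH2:1][CH2:7][C:2](c1ccc(Cl)cc1)=[CH2:4]`.

The two reactions drawn here belong to one class: read from left to right, each is a transfer of the allyl group from boron to the imine carbon within the adduct of an allylborane with an imine, over a ring of six, giving an aminoborane.

Same in both: everything that reacts. N3 carries a methyl group and a formal plus charge, and it is double-bonded to C1, a methylene carbon; this is the imine part. B9 carries two fluorines and a formal minus charge, and it is bonded to N3 and to the methylene carbon C4. C4 is bonded to C2, and C2 is double-bonded to C7, a terminal methylene. So the allyl unit runs C4, C2, C7, with boron at the C4 end. The atoms C1, N3, B9, C4, C2 and C7 make up the ring of six.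

Bond changes as drawn, the same for both members: C7-C1 forms and C4-B9 breaks. In the same step, C2-C4 rises to a double bond, C7-C2 drops to a single bond and N3-C1 drops to a single bond. B9 and N3 are bonded on both sides of the arrow.

The one group changed is the aryl group on C2. C2 is a ring atom and stands in neither C7-C1 nor C4-B9, but it is directly bonded to C7 and to C4. The aryl ring differs further off: the 3-cyanophenyl member has a cyano group meta to the attachment to C2, and the 4-chlorophenyl member has a chlorine para to it.

Each product is a neutral aminoborane. N3 carries the methyl group, B9 with its two fluorines, and a chain running C1, C7, C2, and C2 keeps its aryl group and is double-bonded to C4, now the terminal methylene.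

The geometries come from B3LYP-D3(BJ)/def2-SVP for both kinds of energy, the harmonic frequencies from the same level; at 1.0 kcal/mol or less a gap counts as too close to call; the two barriers have the same kind of zero: the reactant at its lowest located minimum; all barriers here come from one level, B3LYP-D3(BJ)/def2-SVP, in the gas phase; for the free energies every molecule counts as an ideal gas at 1 atm and 298.15 K.

The 3-cyanophenyl member comes to a barrier of 4.7 kcal/mol in electronic energy, the 4-chlorophenyl member to one of 3.4 kcal/mol; between the two lies a gap of 1.3 kcal/mol, the 4-chlorophenyl member being the lower.

In free energy the barrier is 6.4 kcal/mol for the 3-cyanophenyl member and 5.0 kcal/mol for the 4-chlorophenyl member; the 4-chlorophenyl member's is the lower by 1.4 kcal/mol.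

From electronic energy to free energy the 3-cyanophenyl member's barrier moves by +1.7 kcal/mol and the 4-chlorophenyl member's by +1.6 kcal/mol; taken as the 4-chlorophenyl member's barrier less the 3-cyanophenyl member's, the gap is -1.3 kcal/mol in electronic energy and -1.4 kcal/mol in free energy, a move of 0.1 kcal/mol.

For the 182 pairs counted in this class, which 134 reactions make up, the same change of the kind of energy moves a barrier by 1.6 kcal/mol in the median and a pair's gap by 0.3 kcal/mol, sizes without sign; eight of ten gaps move by 0.6 kcal/mol or less; of the 117 pairs whose gap is called in electronic energy, the order in free energy is the same in 106, the reverse in none and too close to call in 11; this pair is one of those counted.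

For a further pair of this class, the gap in electronic energy stands for the gap in free energy, give or take 0.6 kcal/mol in eight cases of ten; a single barrier is another matter: its median move, 1.6 kcal/mol, is at least twice the gap's, 0.3 kcal/mol; these numbers leave aside how near the harmonic treatment comes to the truth.

With 0.1 kcal/mol, the move of this pair's gap lies within the allowance of 0.6 kcal/mol; the order of the two holds, with the 4-chlorophenyl member the lower in electronic energy as in free energy.

How often such an estimate holds was counted on some computed cases of the class; for further cases it may hold less often.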